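The forecaster saw only the drawn structures, the list of bonds that change, and the level and medium that were asked for. It saw no geometry, no energy and no charge from the calculation.

What the drawing shows is plain enough: partner A is `C=CC[N+:7](=[CH2:2])[O-:5]`, which bears C2, O5 and N7, and partner B is `[CH:9]#[C:1]Cl`, which bears C1 and C9. In `C=CC[N+:7](=[CH2:2])[O-:5].Cl[C:1]#[CH:9]>>C=CC[N:7]1[CH2:2][C:1](Cl)=[CH:9][O:5]1` a three-atom unit, C2 through N7 to O5, meets the two carbons of the triple bond. C2-C1 forms and O5-C9 forms, and a five-membered ring results. The chlorine stays on C1, and the allyl chain stays on N7. No bond of either molecule breaks.

The forecaster reasoned that both new bonds would be made in a single event. It thought of the allyl chain as a spectator. The forecaster argued that chlorine would draw electron density out of the alkyne and give it a low-lying empty orbital, which should ease the climb compared with the bare alkyne. Against that, it reasoned that a linear alkyne would have to be bent, so it expected a barrier of middling height. For the geometry, the forecaster judged the oxygen to be the keener attacking end and C9 the better receiving end. The bond from oxygen should therefore be a shade shorter at the saddle point, and the carbon-carbon contact should be a shade longer. Both distances were expected to stay clearly above those of finished bonds, and the ring closure was expected to release a great deal of energy, so the forecaster concluded that the transition state would be early.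

Now to the computed saddle point, starting with its geometry. The reacting atoms form a ring of five atoms there, and the structure has a single imaginary frequency of 419i cm-1. For the carbon-carbon contact the optimised structure shows a C2-C1 distance of 2.20 Å at the transition state. The forecast of 2.30 Å for C2-C1 came out 0.10 Å too long, which counts as a hit. The oxygen end comes next, with an O5-C9 distance of 2.18 Å. On that distance, the forecast of 2.20 Å for O5-C9 came out 0.02 Å too long, which counts as a hit. For scale, the finished ring has a C2-C1 distance of 1.51 Å at the product end of the path and an O5-C9 distance of 1.36 Å.

How far have the bonds come at that point? A word on definitions: bond orders are Wiberg bond orders in the IAO basis and charges are IAO charges, at B3LYP-D3(BJ)/def2-SVP. In those terms, C2-C1 has made 32% of its change in bond order at the transition state, and O5-C9 has made 26% of its change in bond order. Across the pair, the two forming bonds have made 29% of their change in bond order on average. The calculation also assigns a synchronicity of 0.90 at the transition state. As for where the saddle point lies along the path, the blind forecast that the transition state would be early holds: the transition state is early.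

What does reaching this geometry cost each molecule? The convention for the energies comes before any of them: barriers are counted from the separated molecules; unless something else is named they are given in electronic energy, in the gas phase, at ωB97M-V/def2-TZVP//B3LYP-D3(BJ)/def2-SVP. Splitting the climb into its parts, the 10.9 kcal/mol of electronic energy to distort partner A, the 11.2 kcal/mol of electronic energy to distort partner B and the electronic interaction energy of -14.4 kcal/mol between them add up to the barrier of 7.7 kcal/mol in electronic energy above the separated molecules at B3LYP-D3(BJ)/def2-SVP in the gas phase. The ring closure itself has a reaction energy in electronic energy between the separate, relaxed molecules of the two sides at ωB97M-V/def2-TZVP//B3LYP-D3(BJ)/def2-SVP in the gas phase that comes to -56.0 kcal/mol.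

That leaves the height of the climb at the level that was asked about. The calculation finds a barrier of 12.4 kcal/mol in electronic energy above the separated molecules at ωB97M-V/def2-TZVP//B3LYP-D3(BJ)/def2-SVP in the gas phase. The blind forecast of 13.0 kcal/mol for the barrier in electronic energy above the separated molecules at ωB97M-V/def2-TZVP//B3LYP-D3(BJ)/def2-SVP in the gas phase came out 0.6 kcal/mol too high, which counts as a hit.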